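Notes to self on the hydrogen shift in `C=C(/C=C\C)c1ccncc1`. The forecaster could see the two drawn structures, the bonds that change, the method and the medium. It could see no energy, no optimised geometry, no bond order and no charge. Whatever it said about the saddle point had to come out of the drawing alone.

What the drawing shows, using the labelled reaction `c1cc([C:5](=[CH2:9])/[CH:6]=[CH:8]\[CH3:3])ccn1>>c1cc(/[C:5]([CH3:9])=[CH:6]/[CH:8]=[CH2:3])ccn1`. H3 starts on the methyl carbon C3. C3 is bonded to C8, C8 is double-bonded to C6, C6 is single-bonded to C5, and C5 carries both the methylene carbon C9 and the pyridyl ring. In the product `[CH2:3]=[CH:8]/[CH:6]=[C:5](\[CH3:9])c1ccncc1` the hydrogen sits on C9, which has become a methyl group. H3-C3 breaks and H3-C9 forms. Along the carbon chain the double bonds move over by one place. C3-C8 rises to a double bond. C6-C5 rises to a double bond. C8-C6 drops to a single bond. C5-C9 drops to a single bond. The pyridyl ring stays on C5 on both sides of the arrow.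

Now the forecast, retold briefly. The forecaster reasoned that the methyl group and the methylene end stand on the same side of the diene, so that C3 and C9 could approach each other and pass the hydrogen across directly. It pictured the five carbons as a delocalised chain bridged by the hydrogen at the saddle point. The forecaster thought that the pyridyl ring would conjugate with the diene on both sides, so it expected hardly any driving force in either direction. With that, the forecaster argued that the hydrogen should stand about midway between its two carbons, and that both partial bonds should be stretched to a like extent. On the height, the forecaster judged that bridging two carbons while the double bonds reorganise would be costly, and it expected the locking of the chain into a cyclic arrangement to add to the free energy of activation. The forecaster assumed that the ring on C5 would change this hardly at all.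

On to the optimised saddle point, geometry before energy. H3 begins with an H3-C3 distance of 1.10 Å at the reactant end of the path, an ordinary bond to carbon. For the bond being made, the optimised structure has an H3-C9 distance of 1.43 Å at the transition state. For that distance, the forecast of 1.45 Å for H3-C9 is 0.02 Å longer than the calculated value and counts as a hit. The bond being given up shows an H3-C3 distance of 1.43 Å. The forecast of 1.45 Å for H3-C3 is 0.02 Å longer than the calculated value and counts as a hit.

Next question: how far has each bond come in terms of bond order? A convention to fix for these notes: charges are IAO charges and bond orders are Wiberg bond orders in the IAO basis, at B3LYP-D3(BJ)/def2-SVP. The saddle point has H3-C9 with a bond order of 0.46 at the transition state and H3-C3 with a bond order of 0.46. Converted into progress, H3-C9 has covered 49% of the way to its product bond order, and H3-C3 has covered 52% of the way to its product bond order. The carbon chain at the same point shows C3-C8 with a bond order of 1.37, C6-C5 with a bond order of 1.38 and C8-C6 with a bond order of 1.49. The remaining bond of the chain is C5-C9 with a bond order of 1.34. As to where the saddle point lies between the two ends, the blind forecast that the transition state would be central holds: this is a central transition state.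

Charges, for completeness, reactant beside saddle point. H3 carries a charge of 0.14 e on H3 at the reactant end of the path and then a charge of 0.15 e on H3 at the transition state. The receiving carbon has a charge of -0.28 e on C9 at the reactant end of the path and a charge of -0.35 e on C9 at the transition state.

Energy comes at the end. The convention for it: unless something else is named, an energy here is a free energy (harmonic, 1 atm) at ωB97M-V/def2-TZVP on geometries from B3LYP-D3(BJ)/def2-SVP in the gas phase, and a barrier is counted from the reactant at its lowest located minimum. Across the whole step the calculation finds a reaction energy of -2.1 kcal/mol in free energy (harmonic, 1 atm) between the separate, relaxed molecules of the two sides at ωB97M-V/def2-TZVP//B3LYP-D3(BJ)/def2-SVP in the gas phase. The climb to the saddle point comes out as a 35.3 kcal/mol barrier in free energy (harmonic, 1 atm) above the reactant at its lowest located minimum at ωB97M-V/def2-TZVP//B3LYP-D3(BJ)/def2-SVP in the gas phase. Set against this number, the blind forecast of 35.0 kcal/mol for the barrier in free energy (harmonic, 1 atm) above the reactant at its lowest located minimum at ωB97M-V/def2-TZVP//B3LYP-D3(BJ)/def2-SVP in the gas phase lies 0.3 kcal/mol under the calculated value and counts as a hit.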